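`Cl/[CH:4]=[CH:3]/[CH:6]=[CH2:5].Fc1cccc(C[CH:1]=[O:7])c1`

Six atoms, C1, O7, C5, C6, C3 and C4, make up the ring in which the bonds change, and the reaction of the chloro member shows them with their labels: `Cl/[CH:4]=[CH:3]/[CH:6]=[CH2:5].Fc1cccc(C[CH:1]=[O:7])c1>>Fc1cccc(C[C@@H:1]2[C@@H:4](Cl)[CH:3]=[CH:6][CH2:5][O:7]2)c1`. The same labels serve all five members. Two molecules meet in each case: a diene, which supplies the four carbons C4, C3, C6 and C5, and the aldehyde `[O:7]=[CH:1]Cc1cccc(F)c1`, which supplies C1 and O7. As drawn, the diene has one double bond between C4 and C3 and another between C6 and C5, joined through the single bond C3-C6. The aldehyde has its double bond between C1 and O7.

Two bonds form. C4-C1 joins one terminus of the diene to the aldehyde carbon, and C5-O7 joins the opposite terminus to the aldehyde oxygen. Within the ring, C3-C6 rises to a double bond, C4-C3 and C6-C5 each drop to a single bond, and C1-O7 drops to a single bond. Going round the drawn product, C1 is bonded to C4, C4 to C3, C3 to C6, C6 to C5, C5 to O7, and O7 back to C1. This product is a six-membered ring with one oxygen atom and one carbon-carbon double bond. C1 keeps the methylene link to the fluorinated benzene ring, and C4 keeps the group that the diene carried. Both C1 and C4 are stereocentres in the product.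

What differs from member to member is one group on C4, a carbon of the forming bond C4-C1. The dienes are `[CH2:5]=[CH:6]/[CH:3]=[CH:4]/Cl` for the chloro member, `[CH2:5]=[CH:6]/[CH:3]=[CH:4]/C(F)(F)F` for the trifluoromethyl member, `[CH2:5]=[CH:6]/[CH:3]=[CH:4]/[N+](=O)[O-]` for the nitro member, `[CH2:5]=[CH:6]/[CH:3]=[CH:4]/F` for the fluoro member and `[CH2:5]=[CH:6]/[CH:3]=[CH:4]/C` for the methyl member. The aldehyde stays the same throughout, and the fluorine on its benzene ring lies outside the six reacting atoms. The varied group is separated from C5 by C4, C3 and C6, and C5 itself carries hydrogen alone in every member. Sorted by the atom that each group binds to C4, the members fall into three sets. The chloro and fluoro members place a halogen there, and the trifluoromethyl and methyl members place a carbon. The nitro member places a nitrogen, which bears a positive formal charge beside an oxygen with a negative one. All five share the ring size at the transition state and the same pair of new bonds, one between two carbons and one between carbon and oxygen.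

Several things remain open. How high is each barrier, what energy separates the two sides of each reaction, how far and how evenly have the two new bonds come at the transition state, and what goes along with the barrier from member to member?

Here the level is ωB97M-V/def2-TZVP//B3LYP-D3(BJ)/def2-SVP in the gas phase, energies are told in electronic energy and a barrier is measured from the separated molecules, save where something else is named. The members are compared by their exo transition states, and the endo ones are left out. Start with the barrier. The lowest barrier in electronic energy above the separated molecules at ωB97M-V/def2-TZVP//B3LYP-D3(BJ)/def2-SVP in the gas phase in the series is 20.9 kcal/mol, for the nitro member. At the other extreme of the calculated values, the highest barrier in electronic energy above the separated molecules at ωB97M-V/def2-TZVP//B3LYP-D3(BJ)/def2-SVP in the gas phase in the series is 26.2 kcal/mol, for the methyl member. A pair of members comes next: the barrier in electronic energy above the separated molecules at ωB97M-V/def2-TZVP//B3LYP-D3(BJ)/def2-SVP in the gas phase for the chloro member, 23.9 kcal/mol, and that for the trifluoromethyl member, 24.1 kcal/mol, are about the same. The calculation places a barrier of 25.1 kcal/mol in electronic energy above the separated molecules at ωB97M-V/def2-TZVP//B3LYP-D3(BJ)/def2-SVP in the gas phase for the fluoro member alongside them. Across all five members, the spread comes to a range of 5.3 kcal/mol between the lowest and the highest value of the barrier in electronic energy above the separated molecules at ωB97M-V/def2-TZVP//B3LYP-D3(BJ)/def2-SVP in the gas phase in the series.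

Now the reaction energies. Once the ring has closed, the calculation arrives at a reaction energy of -30.3 kcal/mol in electronic energy between the separate, relaxed molecules of the two sides at ωB97M-V/def2-TZVP//B3LYP-D3(BJ)/def2-SVP in the gas phase for the chloro member. Beside that stands a reaction energy of -29.3 kcal/mol in electronic energy between the separate, relaxed molecules of the two sides at ωB97M-V/def2-TZVP//B3LYP-D3(BJ)/def2-SVP in the gas phase for the trifluoromethyl member. Next comes a reaction energy of -29.1 kcal/mol in electronic energy between the separate, relaxed molecules of the two sides at ωB97M-V/def2-TZVP//B3LYP-D3(BJ)/def2-SVP in the gas phase for the nitro member. The two remaining members give a reaction energy of -29.4 kcal/mol in electronic energy between the separate, relaxed molecules of the two sides at ωB97M-V/def2-TZVP//B3LYP-D3(BJ)/def2-SVP in the gas phase for the fluoro member and a reaction energy of -26.9 kcal/mol in electronic energy between the separate, relaxed molecules of the two sides at ωB97M-V/def2-TZVP//B3LYP-D3(BJ)/def2-SVP in the gas phase for the methyl member.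

Where on the path does the saddle point lie, and where do C4-C1 and C5-O7 stand there? The bond orders are of Wiberg's kind, in the IAO basis, at B3LYP-D3(BJ)/def2-SVP. The transition state is central in all five members. The nitro group stands on C4, and the two new bonds of that member are the place to begin: C4-C1 has covered 40% of the way to its product bond order at the transition state of the nitro member, and C5-O7 has covered 43% of the way to its product bond order. In the calculation's verdict, C5-O7 and C4-C1 are about equally far along at the transition state of the nitro member. The fluoro member provides a second case: C4-C1 has covered 46% of the way to its product bond order at the transition state of the fluoro member, and C5-O7 has covered 36% of the way to its product bond order.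

How evenly do the two new bonds change across the series? The calculation gives a synchronicity of 0.89 at the transition state of the fluoro member and a synchronicity of 0.92 at the transition state of the methyl member. Alongside these stand a synchronicity of 0.93 at the transition state of the chloro member, a synchronicity of 0.96 at the transition state of the trifluoromethyl member and a synchronicity of 0.97 at the transition state of the nitro member.

One distance remains, the one between the diene terminus C5 and the aldehyde oxygen O7. In rising order of the length of C5-O7 at the transition state: the nitro member, 1.93 Å; the trifluoromethyl member, 1.97 Å, and the chloro member, 1.99 Å, and the methyl member, 1.99 Å, about the same; the fluoro member, 2.03 Å. Does the barrier go along with that distance?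

Among the five members, in five of the six pairs that differ in both, the lower barrier in electronic energy above the separated molecules at ωB97M-V/def2-TZVP//B3LYP-D3(BJ)/def2-SVP in the gas phase goes with the shorter C5-O7 distance at the transition state, in the other one with the longer; in two further pairs the barrier differs though that distance does not.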